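`N[C:4](N)=[CH:7][CH2:6][OH:5]`

Notes for later, on a one-step oxygen shift. C4-O5 has to form and C6-O5 has to break, in the same step. The reaction as drawn: `N[C:4](N)=[CH:7][CH2:6][OH:5]>>N[C:4](N)([OH:5])[CH:7]=[CH2:6]`.

Reading the two sides. In `N[C:4](N)=[CH:7][CH2:6][OH:5]`, C4 carries two amino groups and is double-bonded to C7. C7 is joined to C6, and C6 carries the hydroxyl group whose oxygen is O5. In `[CH2:6]=[CH:7][C:4](N)(N)[OH:5]`, C4 carries the two amino groups and the hydroxyl group, and the double bond now lies between C7 and C6. So C4-C7 drops to a single bond and C6-C7 rises to a double bond. Both amino groups stay on C4 throughout. No hydrogen moves: C7 has one hydrogen on both sides, C6 has two on both sides, and O5 keeps its own. C4 and C6 are both bonded to C7 and not to each other, so the oxygen has to cross from one carbon to the other. At the transition state the reacting atoms C4, C7, C6 and O5 form a ring of four atoms.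

What I want to settle from here: where on the path does the transition state lie? How high is it? Do the two carbon-oxygen bonds change together or one after the other?

Conventions for everything below: unless something else is named, an energy here is an electronic energy at B3LYP-D3(BJ)/def2-SVP in the gas phase, and a barrier is counted from the minimum at the reactant end of the path. Also, bond orders are Wiberg bond orders in the IAO basis.

Now walk the path from the reactant end. Look at O5 and its distance to C4 and to C6. In the calculation, 2% into the stretch of the path in which the bonds change, the electronic energy at B3LYP-D3(BJ)/def2-SVP in the gas phase stands at 24.3 kcal/mol above the minimum at the reactant end of the path; C4-O5 is 2.51 Å long (bond order 0.03), C6-O5 is 1.60 Å long (0.86).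

Next stop is the top of the profile. Where does it lie? The transition state lies at 41% of the stretch of the path in which the bonds change. In terms of bond progress, judged by how far the bond changes have come, the transition state is central. How high is that top? The calculation has a 56.9 kcal/mol barrier in electronic energy above the minimum at the reactant end of the path at B3LYP-D3(BJ)/def2-SVP in the gas phase. Beside it stands a 54.1 kcal/mol barrier in electronic energy above the minimum at the reactant end of the path at ωB97M-V/def2-TZVP//B3LYP-D3(BJ)/def2-SVP in the gas phase. Which of the two carbon-oxygen bonds has come further at this point? Here, at the transition state, C4-O5 is less advanced than C6-O5.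

That leads to the question of sequence. Do the two changes run as one event or as separate events? In the computed path, along the path the bonds change in one stage. As for their order, along the path C4-O5 lags behind C6-O5. Where does each bond pass the midpoint of its own change? For the breaking bond, C6-O5 reaches half of its change at 31% of the stretch of the path in which the bonds change. For the forming bond, C4-O5 reaches half of its change at 67% of that stretch.

Back to O5 and its two distances to C4 and C6, this time past the top of the profile. On the computed path, 49% into the stretch of the path in which the bonds change, the electronic energy at B3LYP-D3(BJ)/def2-SVP in the gas phase stands at 55.4 kcal/mol above the minimum at the reactant end of the path; C4-O5 is 2.29 Å long (bond order 0.28), C6-O5 is 2.32 Å long (0.22). The point at 49% of that stretch is not the path's end: its energy stands 50.8 kcal/mol above the minimum at the product end of the path. The whole step has a 4.6 kcal/mol reaction energy in electronic energy between the minima at the two ends of the path at B3LYP-D3(BJ)/def2-SVP in the gas phase.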